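Two bonds have to be made in `C[C:1]([CH:6]=[CH2:3])=[CH2:9].Fc1cccc(C[CH:2]=[O:8])c1>>C[C:1]1=[CH:6][CH2:3][O:8][C@@H:2](Cc2cccc(F)c2)[CH2:9]1`: C9-C2 and C3-O8. No bond has to be broken outright. C2-O8 drops to a single bond, as do C9-C1 and C6-C3, and C1-C6 rises to a double bond. Walk round the product and you count a ring of six atoms: C1, C6, C3, O8, C2 and C9. So the carbon and oxygen of the aldehyde both end up in the ring, tied to the two ends of the diene.

Now make one change. The methyl group on C1 gives way to a formyl group, and the diene becomes `[CH2:3]=[CH:6][C:1](=[CH2:9])C=O`. The aldehyde partner stays as it was. C1 itself gets no new bond partner, but it is bonded to C9, an atom that does. C3 sits two bonds away from C1, and O8 comes in from the other molecule.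

A synthetic chemist wants to know a few plain things about this swap. What does it do to the barrier? How far has each new bond come at the transition state? Does a group on C1 touch C9-C2 and C3-O8 alike? And where does the step end?

For the energies, unless the sentence names something else, read every energy as electronic energy at ωB97M-V/def2-TZVP on geometries from B3LYP-D3(BJ)/def2-SVP in the gas phase and every barrier as measured from the separated molecules. The barrier comes first. From the methyl member to the formyl member the barrier in electronic energy above the separated molecules at ωB97M-V/def2-TZVP//B3LYP-D3(BJ)/def2-SVP in the gas phase goes down by 2.6 kcal/mol, from 24.6 kcal/mol to 22.0 kcal/mol.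

Now the two transition states, side by side. Here charges are IAO charges and bond orders are Wiberg bond orders in the IAO basis, at B3LYP-D3(BJ)/def2-SVP. At the transition state of the methyl member the reacting atoms form a ring of six atoms, endo, and at that of the formyl member they form a ring of six atoms, endo. As for the place of each on the path, the transition state is central in both members.

The bond to ask about straight away is C9-C2, with C9 bonded to the carbon that bears the group. In the formyl member, C9-C2 is further along than C3-O8 at the transition state of the formyl member. What charge sits on C9 at this point? The charge on C9 at the transition state of the methyl member, -0.30 e, is more negative than that at the transition state of the formyl member, -0.27 e.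

Then comes C3-O8, at the other end of the diene, along with the aldehyde carbon C2. The two members are about the same in the mean share of their change in bond order that the two forming bonds have made, the charge on C3, the charge on C2, the charge on O8 and the synchronicity, all at the transition state.

The step ends at `C[C:1]1=[CH:6][CH2:3][O:8][C@@H:2](Cc2cccc(F)c2)[CH2:9]1` and `O=C[C:1]1=[CH:6][CH2:3][O:8][C@H:2](Cc2cccc(F)c2)[CH2:9]1`, each with the ring of six atoms and its group on C1. The reaction energy in electronic energy between the separate, relaxed molecules of the two sides at ωB97M-V/def2-TZVP//B3LYP-D3(BJ)/def2-SVP in the gas phase for the methyl member, -29.2 kcal/mol, is higher than that for the formyl member, -33.0 kcal/mol.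

The barriers can also be read straight from the method that built the geometries. The barrier in electronic energy above the separated molecules at B3LYP-D3(BJ)/def2-SVP in the gas phase for the methyl member, 18.6 kcal/mol, is higher than that for the formyl member, 14.8 kcal/mol.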